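The bonds that have to be made and broken in `COC(=O)[C:10]1=[C:2](OC(C)=O)[C@H:9]2[CH:1]=[CH:3][C@@H:7]1[CH2:6][CH2:8]2>>COC(=O)[c:10]1[c:2](OC(C)=O)[cH:9][cH:1][cH:3][cH:7]1.[CH2:6]=[CH2:8]` are these: C9-C8 and C7-C6 break, C6-C8 rises to a double bond, and C9-C2, C9-C1, C10-C7 and C7-C3 gain double-bond character. C2-C10 and C3-C1 are drawn as double bonds in the reactant and as bonds of the arene ring in the product. As drawn, from left to right, this step is a retro-Diels-Alder loss of an alkene from a bicyclooctadiene to an arene. The reactant has two bridgehead carbons, C9 and C7, each bearing one hydrogen, and three two-carbon bridges run between them. One bridge consists of two methylene carbons, C8 and C6, joined by C6-C8 and tied to the bridgeheads by C9-C8 and C7-C6. The second bridge is an alkene with one hydrogen on each carbon; C1 is bonded to C9, and C3 is bonded to C7. The third bridge is a tetrasubstituted alkene, with C2 on C9 and C10 on C7. C2 bears an acetoxy group through its oxygen, and C10 bears a methyl ester group through the carbonyl carbon. Each pair of bridges closes a six-membered ring, so the skeleton holds three such rings, all sharing C9 and C7. Both substituents stand on the third bridge, on adjacent carbons; the other two bridges carry none. New in the products are the benzene ring of C9, C2, C10, C7, C3 and C1, where C9 and C7 now bear one hydrogen each as their sole substituent, and ethene, made of C6 and C8. Electronic energies in the gas phase, barriers from the reactant at its lowest located minimum; both levels on geometries from B3LYP-D3(BJ)/def2-SVP. Between M06-2X/def2-TZVP and ωB97M-V/def2-TZVP this step's barrier moves by +3.2 kcal/mol: from 32.1 kcal/mol to 35.3 kcal/mol. Eight of ten of the 112 steps of its class computed alike show a move between +2.9 kcal/mol and +3.5 kcal/mol, with a median of +3.2 kcal/mol: this step lies inside that span. Add the class's median to a barrier at M06-2X/def2-TZVP: in eight of ten or more of these steps the sum lay within 0.3 kcal/mol of the barrier at ωB97M-V/def2-TZVP; on a next step of the class allow for as much. On this step itself 32.1 kcal/mol with the median added gives 35.3 kcal/mol, 0.0 kcal/mol from the 35.3 kcal/mol at ωB97M-V/def2-TZVP: within that allowance; taken as it is, the barrier at M06-2X/def2-TZVP misses that at ωB97M-V/def2-TZVP by 3.2 kcal/mol; this step is itself among the 112 steps counted.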